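Notes to self: four rings, one step, one position varied.

Start with the methoxycarbonyl ring, `COC(=O)[C:4]1=[C:7](c2ccccc2)[CH2:8][S:3](=O)(=O)[CH2:1]1`. It is a five-membered ring with one sulfur, S3, which carries two oxygens. S3 is flanked by two methylene carbons, C1 and C8. The ring double bond joins C4 and C7. C7 carries a phenyl group and is bonded to C8. C4 carries the methoxycarbonyl group and is bonded to C1. The two methylene ends are therefore different as drawn: C1 has the varied group on its neighbour, and C8 has the phenyl group on its neighbour.

The step for that ring, as drawn: `COC(=O)[C:4]1=[C:7](c2ccccc2)[CH2:8][S:3](=O)(=O)[CH2:1]1>>COC(=O)[C:4]([C:7](c1ccccc1)=[CH2:8])=[CH2:1].O=[S:3]=O`.

Reading the two sides against each other, C8-S3 breaks and C1-S3 breaks. S3 leaves with its two oxygens as sulfur dioxide. In the carbon part, C8-C7 rises to a double bond, C4-C1 rises to a double bond, and C7-C4 drops to a single bond. What remains is an open-chain diene with C1 and C8 as its methylene ends, the phenyl group on C7 and the varied group on C4. All four members share this bond list, and the labels are the same in all four.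

The other three reactants are `O=[S:3]1(=O)[CH2:8][C:7](c2ccccc2)=[C:4](C(F)(F)F)[CH2:1]1`, `O=[S:3]1(=O)[CH2:8][C:7](c2ccccc2)=[C:4](c2ncco2)[CH2:1]1` and `O=C[C:4]1=[C:7](c2ccccc2)[CH2:8][S:3](=O)(=O)[CH2:1]1`. The ring, the phenyl group and S3 stay as they were; only the group on C4 changes. In every member the atom bonded to C4 is a carbon, and what that carbon carries sorts the members as drawn. In the methoxycarbonyl and formyl members it is a carbonyl carbon, double-bonded to an oxygen. The methoxycarbonyl member has a methoxy oxygen on that carbon, and the formyl member has a hydrogen there. In the trifluoromethyl member the carbon carries three fluorines. In the oxazol-2-yl member it belongs to a second five-membered ring and is bonded to that ring's oxygen and nitrogen. That gives three kinds of attachment on one ring position, and the variation sits directly on a carbon of the ring, one atom away from C1.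

Open questions for the four rings: how high is the climb to the transition state, and which other quantity changes from member to member along with it?

The climb comes first. For the energies, barriers are counted from the reactant at its lowest located minimum; unless something else is named they are given in electronic energy, in the gas phase, at ωB97M-V/def2-TZVP//B3LYP-D3(BJ)/def2-SVP. Two neighbours to begin with: in the calculation, the barrier in electronic energy above the reactant at its lowest located minimum at ωB97M-V/def2-TZVP//B3LYP-D3(BJ)/def2-SVP in the gas phase for the methoxycarbonyl member, 33.3 kcal/mol, is lower than that for the trifluoromethyl member, 34.6 kcal/mol. The remaining two: the barrier in electronic energy above the reactant at its lowest located minimum at ωB97M-V/def2-TZVP//B3LYP-D3(BJ)/def2-SVP in the gas phase for the oxazol-2-yl member, 36.4 kcal/mol, and that for the formyl member, 35.4 kcal/mol, are about the same. The four span a range of 3.1 kcal/mol between the lowest and the highest value of the barrier in electronic energy above the reactant at its lowest located minimum at ωB97M-V/def2-TZVP//B3LYP-D3(BJ)/def2-SVP in the gas phase in the series. Beside it stands a range of 1.4 kcal/mol between the lowest and the highest value of the barrier in electronic energy above the reactant at its lowest located minimum at B3LYP-D3(BJ)/def2-SVP in the gas phase in the series.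

Now the bonds that S3 has to give up. For this part, charges are IAO charges and bond orders are Wiberg bond orders in the IAO basis, at B3LYP-D3(BJ)/def2-SVP. Where on the path does the saddle point sit? The transition state is central in all four members.

Two carbon-sulfur bonds break in this step, and they sit in different surroundings. How far has each of them come at the transition state, ring by ring? For the bond on the phenyl side, in rising order of the share of its change in bond order that C8-S3 has made at the transition state: the trifluoromethyl member, 46%; the formyl member, 55%, and the methoxycarbonyl member, 55%, about the same; the oxazol-2-yl member, 67%. For the bond on the side of the varied group, in rising order of the share of its change in bond order that C1-S3 has made at the transition state: the oxazol-2-yl member, 41%; the methoxycarbonyl member, 58%, and the formyl member, 61%, and the trifluoromethyl member, 62%, about the same. Two members can be stated directly: C8-S3 is further along than C1-S3 at the transition state of the oxazol-2-yl member, while at the transition state of the methoxycarbonyl member, C1-S3 and C8-S3 are about equally far along.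

Does the share of its change in bond order that C8-S3 has made go along with the barrier here?

Among the four members, in two of the three pairs that differ in both, the lower barrier in electronic energy above the reactant at its lowest located minimum at ωB97M-V/def2-TZVP//B3LYP-D3(BJ)/def2-SVP in the gas phase goes with the smaller share of its change in bond order that C8-S3 has made at the transition state, in the other one with the larger: the two do not go one way together; in one further pair the barrier differs though that share does not.

Next come the charges on the two methylene carbons and on the sulfur. On the phenyl side of the ring, in rising order of the charge on C8 at the transition state: the trifluoromethyl member, -0.35 e, and the formyl member, -0.34 e, and the methoxycarbonyl member, -0.33 e, about the same; the oxazol-2-yl member, -0.29 e. On the side of the varied group, in rising order of the charge on C1 at the transition state: the oxazol-2-yl member, -0.34 e; the methoxycarbonyl member, -0.29 e, and the trifluoromethyl member, -0.29 e, and the formyl member, -0.27 e, about the same. For the sulfur, the calculation has S3 with a charge of 1.52 e at the transition state of the methoxycarbonyl member and S3 with a charge of 1.52 e at the transition state of the trifluoromethyl member. Beside those stand S3 with a charge of 1.51 e at the transition state of the oxazol-2-yl member and S3 with a charge of 1.51 e at the transition state of the formyl member.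

The last quantity compares the two sides of the reaction as separate molecules. The ester ring comes out with a reaction energy of 17.2 kcal/mol in electronic energy between the separate, relaxed molecules of the two sides at ωB97M-V/def2-TZVP//B3LYP-D3(BJ)/def2-SVP in the gas phase for the methoxycarbonyl member. Next to it stands a reaction energy of 16.7 kcal/mol in electronic energy between the separate, relaxed molecules of the two sides at ωB97M-V/def2-TZVP//B3LYP-D3(BJ)/def2-SVP in the gas phase for the trifluoromethyl member. Alongside these the calculation has a reaction energy of 18.8 kcal/mol in electronic energy between the separate, relaxed molecules of the two sides at ωB97M-V/def2-TZVP//B3LYP-D3(BJ)/def2-SVP in the gas phase for the oxazol-2-yl member. Beside them sits a reaction energy of 19.8 kcal/mol in electronic energy between the separate, relaxed molecules of the two sides at ωB97M-V/def2-TZVP//B3LYP-D3(BJ)/def2-SVP in the gas phase for the formyl member.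

Does the reaction energy go along with the barrier here?

Among the four members, in every pair that differs in both, the lower barrier in electronic energy above the reactant at its lowest located minimum at ωB97M-V/def2-TZVP//B3LYP-D3(BJ)/def2-SVP in the gas phase goes with the lower reaction energy between the separate, relaxed molecules of the two sides; in one further pair the barrier differs though the reaction energy does not.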